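`C[CH:1]=[C:9]=O.FC(F)(F)[CH:2]=[O:5]>>C[C@@H:1]1[C:9](=O)[O:5][C@H:2]1C(F)(F)F`

`C[CH:1]=[C:9]=O.CC(C)(C)[CH:2]=[O:5]>>CC(C)(C)[C@@H:2]1[C@@H:1](C)[C:9](=O)[O:5]1`

One class holds both reactions shown: taken from left to right as drawn, either one is a [2+2] cycloaddition of a ketene with a carbonyl compound to a beta-lactone.

The trifluoromethyl member and the tert-butyl member have the same ketene on the left-hand side: C1 carries a methyl group and a hydrogen and is doubly bonded to C9, and C9 is doubly bonded to an oxygen. Beside the ketene stands an aldehyde in each case, with C2 doubly bonded to O5 and carrying one hydrogen. The right-hand side of each reaction is a single molecule, a beta-lactone, whose four-membered ring runs through C1, C9, O5 and C2 and back to C1. Two bonds stand there that the left-hand side lacks: C1-C2, between the methyl-bearing carbon of the ketene and the aldehyde carbon, and C9-O5, between the central carbon of the ketene and the aldehyde oxygen. Two double bonds are gone: C1-C9 drops to a single bond, and C2-O5 drops to a single bond. One group is changed from one member to the other, the group on C2: a trifluoromethyl group in the trifluoromethyl member, a tert-butyl group in the tert-butyl member. On the left-hand side that group sits on the aldehyde carbon, an atom whose bonds change, and on the right-hand side it sits on the same atom, now a ring carbon bonded to C1 and O5.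

Two reaction energies within 1.0 kcal/mol of each other are too close to call; otherwise the more negative one is named as the lower; the four numbers rest on the structures optimised at B3LYP-D3(BJ)/def2-SVP; a reaction energy is, for both members, the difference between the separate, relaxed molecules of the two sides, left-hand side subtracted from right-hand side; gas phase and electronic energy are common to the four reaction energies. Taken at M06-2X/def2-TZVP, the reaction energy is -39.8 kcal/mol in the trifluoromethyl member's case and -33.1 kcal/mol in the tert-butyl member's: the trifluoromethyl member is lower in reaction energy by 6.7 kcal/mol. The trifluoromethyl member has a reaction energy of -41.1 kcal/mol at ωB97M-V/def2-TZVP, the tert-butyl member one of -35.0 kcal/mol; the trifluoromethyl member's reaction energy is the lower of the two, by 6.1 kcal/mol. On paper, the tert-butyl member's reaction forwards and the trifluoromethyl member's backwards add up to an exchange, whose energy is the tert-butyl member's reaction energy less the trifluoromethyl member's. The trifluoromethyl member's reaction energy shifts by -1.3 kcal/mol between M06-2X/def2-TZVP and ωB97M-V/def2-TZVP; the tert-butyl member's shifts by -1.9 kcal/mol; that takes the difference from +6.7 kcal/mol to +6.1 kcal/mol: a change of 0.6 kcal/mol. The count for this class covers 461 pairs built from 357 reactions: 0.3 kcal/mol is the median size of a difference's change, 1.6 kcal/mol that of a reaction energy's shift; in eight pairs out of ten the change is 0.5 kcal/mol or less; a lower member can be named at M06-2X/def2-TZVP in 388 pairs: at ωB97M-V/def2-TZVP the same member is lower in 384, the other in none, and the call is too close in 4; that count includes this pair. If a further pair from the class is to be judged, carry the difference at M06-2X/def2-TZVP over unchanged; eight times out of ten the difference at ωB97M-V/def2-TZVP lies within 0.5 kcal/mol of that; of the 388 ranked pairs the ranking survives in 384; single reaction energies are shifted at least twice as much, 1.6 kcal/mol against 0.3 kcal/mol in the median; the 0.5 kcal/mol reflects how the differences scatter, not how accurate either level is. In this pair the difference changes by 0.6 kcal/mol, outside the rule's 0.5 kcal/mol; the ranking is the same both times: the trifluoromethyl member lies lower at M06-2X/def2-TZVP and at ωB97M-V/def2-TZVP.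

How often such an estimate holds was counted on some computed cases of the class; for further cases it may hold less often.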